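Let us put the step on the board and read it before we calculate anything: `C[C:3](=[CH2:4])/[CH:6]=[CH:10]\[CH:2]=[CH:9]/[CH2:1]c1ccccc1>>C/[C:3]([CH3:4])=[CH:6]/[CH:10]=[CH:2]\[CH:9]=[CH:1]\c1ccccc1`. C1 carries the phenyl ring and the hydrogen H1. C4 is the methylene end of the chain, doubly bonded to C3, and C3 also bears a methyl group. Between the two reacting carbons the chain runs C1, C9, C2, C10, C6, C3, C4.

The step drawn here, read from left to right, is a [1,7]-sigmatropic hydrogen shift.

Now we go through the drawn bonds. H1-C1 breaks and H1-C4 forms. Along the chain, C1-C9 rises to a double bond, C9-C2 drops to a single bond, C2-C10 rises to a double bond, C10-C6 drops to a single bond, C6-C3 rises to a double bond and C3-C4 drops to a single bond. C4 thus ends up as a second methyl group on C3, and the phenyl ring now sits on a double bond.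

We locate the saddle point and the minima on both sides at B3LYP-D3(BJ)/def2-SVP in gas phase, and those structures stay fixed from here on. Every other level is a single point on them. So we have two questions for the board. How high is the barrier at each level? And how far does each number lie from the one at the geometry's own level?

For the numbers, energies are given in electronic energy at B3LYP-D3(BJ)/def2-SVP in the gas phase, unless something else is named, and a barrier is counted from the reactant at its lowest located minimum. For the hydrogen shift, the calculation finds a barrier in electronic energy above the reactant at its lowest located minimum at B3LYP-D3(BJ)/def2-SVP in the gas phase that comes to 16.3 kcal/mol. Three further levels come in as single points. The first of them gives a barrier in electronic energy above the reactant at its lowest located minimum at B3LYP-D3(BJ)/def2-TZVP//B3LYP-D3(BJ)/def2-SVP in the gas phase that comes to 18.4 kcal/mol. The second returns a barrier in electronic energy above the reactant at its lowest located minimum at M06-2X/6-311+G(d,p)//B3LYP-D3(BJ)/def2-SVP in the gas phase that comes to 21.1 kcal/mol. The third yields a barrier in electronic energy above the reactant at its lowest located minimum at M06-2X/def2-TZVP//B3LYP-D3(BJ)/def2-SVP in the gas phase that comes to 21.7 kcal/mol.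

Now we look at the two ends of the step, taking the levels in the same sequence. We start with a reaction energy in electronic energy between the separate, relaxed molecules of the two sides at B3LYP-D3(BJ)/def2-SVP in the gas phase that comes to -11.0 kcal/mol. The next entry on our board is a reaction energy in electronic energy between the separate, relaxed molecules of the two sides at B3LYP-D3(BJ)/def2-TZVP//B3LYP-D3(BJ)/def2-SVP in the gas phase that comes to -10.5 kcal/mol. Beneath it we write a reaction energy in electronic energy between the separate, relaxed molecules of the two sides at M06-2X/6-311+G(d,p)//B3LYP-D3(BJ)/def2-SVP in the gas phase that comes to -8.4 kcal/mol. The last entry is a reaction energy in electronic energy between the separate, relaxed molecules of the two sides at M06-2X/def2-TZVP//B3LYP-D3(BJ)/def2-SVP in the gas phase that comes to -9.1 kcal/mol.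

That leaves the second question, and we return to the barriers, level by level. In the calculation, in electronic energy in the gas phase, the change from B3LYP-D3(BJ)/def2-SVP to B3LYP-D3(BJ)/def2-TZVP//B3LYP-D3(BJ)/def2-SVP raises the barrier, counted from the reactant at its lowest located minimum, by 2.1 kcal/mol. Next, in electronic energy in the gas phase, the change from B3LYP-D3(BJ)/def2-SVP to M06-2X/6-311+G(d,p)//B3LYP-D3(BJ)/def2-SVP raises the barrier, counted from the reactant at its lowest located minimum, by 4.8 kcal/mol. Finally, in electronic energy in the gas phase, the change from B3LYP-D3(BJ)/def2-SVP to M06-2X/def2-TZVP//B3LYP-D3(BJ)/def2-SVP raises the barrier, counted from the reactant at its lowest located minimum, by 5.4 kcal/mol.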